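The groups at the reacting atoms can be read straight from the drawing: `CC(=O)c1ccc(/[CH:3]=[CH:8]/[CH2:9][S@:6](C)=[O:4])cc1>>CC(=O)c1ccc([C@@H:3]([CH:8]=[CH2:9])[O:4][S:6]C)cc1`. The step drawn here, read from left to right, is a [2,3]-sigmatropic rearrangement of an allylic sulfoxide or selenoxide (the Mislow-Evans type).

On the left, C3 is an alkene carbon that carries one hydrogen and is bonded directly to a benzene ring, and that ring has an acetyl group para to C3. C8, the other alkene carbon, also carries one hydrogen. C9 is a methylene carbon lying between C8 and the sulfur S6. S6 carries a methyl group and the oxygen O4, and it is a stereocentre as drawn.

On the right stands a methyl sulfenate ester, in which O4 links S6 to C3. C3 is a stereocentre here, with four different partners: a hydrogen, the benzene ring, O4 and C8. C8 and C9 make up a vinyl group with C9 as its terminal methylene, and S6 has two partners, O4 and the methyl group.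

Between the two sides, the new bond C3-O4 forms and C9-S6 breaks. C8-C9 rises to a double bond, C3-C8 drops to a single bond, and S6-O4 drops to a single bond. At the saddle point the reacting atoms form a ring of five atoms: C3, C8, C9, S6 and O4.

The zero of every barrier is the reactant at its lowest located minimum; nothing was optimised in a solvent model: the gas-phase geometries are kept, and the energy in such a model is computed on them as they are; barriers are told in electronic energy, at B3LYP-D3(BJ)/def2-SVP. For this step the calculation gives a barrier of 13.6 kcal/mol in the gas phase and of 16.1 kcal/mol in a conductor-like polarizable continuum model of acetonitrile; that makes a shift of +2.5 kcal/mol. Among the steps counted for the class, 157 in all, the shifts centre on a median of +2.8 kcal/mol, with eight of ten inside +1.9 kcal/mol to +3.4 kcal/mol; this step belongs to those counted and lies within that span. Turning to a further step of this class, add 2.8 kcal/mol to the value in the gas phase, and the result estimates that step's barrier in the conductor-like model of acetonitrile; the margin on that is 0.9 kcal/mol, the farthest that the span runs from its median; the margin is as wide as the shift scatters in the class and says nothing of a model's accuracy. Taking this step as the case, 13.6 kcal/mol plus 2.8 kcal/mol is 16.4 kcal/mol; computed in the conductor-like model of acetonitrile, the barrier is 16.1 kcal/mol, so that 0.3 kcal/mol lies between the two, inside the margin; without the 2.8 kcal/mol of the rule the gap is 2.5 kcal/mol. On the same geometries the more reliable ωB97M-V/def2-TZVP gives this step a gas-phase barrier of 26.6 kcal/mol.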